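A: One reactant, two ways to come apart. The reactant is `[OH:1][CH2:5][NH:9][CH3:3]` in the labels of channel 1: a hydroxyl group on a methylene carbon, then a nitrogen bearing one hydrogen, then a methyl group. Channel 1 is `[OH:1][CH2:5][NH:9][CH3:3]>>[NH:9]=[CH2:5].[OH:1][CH3:3]`. Channel 2 is `CN[CH2:5][OH:1]>>CN[CH:5]=[O:1].[H][H]`.

B: Name the bonds. What changes in channel 1?

A: C3-O1 forms. C3-N9 breaks and C5-O1 breaks. In the products, C5-N9 is drawn as a double bond. The methyl carbon C3 is bonded to N9 in the reactant and to O1 in the product. The reacting atoms O1, C5, N9 and C3 make a ring of four at the transition state.

B: And channel 2?

A: There the heavy-atom skeleton is kept. H1-H5 forms, C5-H5 breaks and O1-H1 breaks. C5-O1 rises to a double bond. Again a ring of four: O1, H1, H5 and C5.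

B: So the open questions. How far has each bond come at each saddle point, and how high is each barrier? Take geometry to begin with, channel 1.

A: The optimised saddle point shows lengths of 1.98 Å for C3-O1 and 2.32 Å for C3-N9 and 1.58 Å for C5-O1 at the transition state of channel 1.

B: Lengths alone do not give shares of change. What measure do you use?

A: For that, bond orders are Wiberg bond orders in the IAO basis, at B3LYP-D3(BJ)/def2-SVP on the data set's geometries. On the methyl carbon's two bonds: C3-O1 has made 44% of its change in bond order at the transition state of channel 1, and C3-N9 has made 56% of its change in bond order.

B: And the bond from the methylene carbon to oxygen?

A: By the same measure, C5-O1 has made 29% of its change in bond order. Set against the bond to nitrogen: at the transition state of channel 1, C5-O1 is less advanced than C3-N9.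

B: Now channel 2. Where do the two hydrogens stand?

A: Its saddle point has lengths of 1.33 Å for H1-H5 and 2.03 Å for C5-H5 and 1.09 Å for O1-H1 at the transition state of channel 2. In bond orders, C5-H5 has made 74% of its change in bond order, and O1-H1 has made 39% of its change in bond order.

B: And the new bond between the hydrogens?

A: Here H1-H5 has made 27% of its change in bond order. Compared pairwise: at the transition state of channel 2, H1-H5 is less advanced than C5-H5, and C5-H5 is further along than O1-H1 at the transition state of channel 2.

B: Where does each saddle point lie between its two sides?

A: On that question, the transition state is central in both channels.

B: Then energies. State your convention before any number.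

A: The convention: barriers are counted from the reactant as the data set optimised it on its own; unless something else is named they are given in electronic energy, in the gas phase, at B3LYP-D3/TZVP. The energies are the RGD1 data set's own, at B3LYP-D3/TZVP; the set assigned each saddle point to its reaction with a trained classifier and reports no path followed from any of them at a DFT level; bond orders and charges are ours, at B3LYP-D3(BJ)/def2-SVP on the data set's geometries.

B: How do the two product sides compare?

A: In the calculation, the reaction energy in electronic energy at B3LYP-D3/TZVP in the gas phase (between the molecules of the two sides, each as the data set optimised it on its own) on channel 2, 3.3 kcal/mol, is lower than that on channel 1, 20.7 kcal/mol.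

B: And the barriers, from the common zero?

A: Side by side, going from channel 1 to channel 2 lowers the barrier in electronic energy at B3LYP-D3/TZVP in the gas phase (above the reactant as the data set optimised it on its own) by 18.8 kcal/mol, from 90.3 kcal/mol to 71.5 kcal/mol.

B: Does that say what the reactant does?

A: No winner is named among these channels: the data set holds further channels from this reactant that are not told here.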